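Which bonds have to be made, and which broken, in `[CH:4]#[N+:6][CH2-:8].CS[C:9](C)=[CH2:3]>>CS[C@@:9]1(C)[CH:4]=[N:6][CH2:8][CH2:3]1`?

As drawn, from left to right, this step is a 1,3-dipolar cycloaddition of a nitrile ylide to an alkene.

C4-C9 forms, and C8-C3 forms. Each of these new bonds joins an atom of one molecule to an atom of the other. No bond is drawn as broken outright. C9-C3 drops to a single bond. The carbon-nitrogen triple bond of the ylide appears as a carbon-nitrogen double bond in the product.

What does the nitrile ylide `[CH:4]#[N+:6][CH2-:8]` bring to the step? It is a chain of three heavy atoms: C4, N6 and C8. C4 bears one hydrogen and is joined to N6 by the triple bond. N6 carries the formal positive charge. C8 is joined to N6 by a single bond, bears two hydrogens and carries the formal negative charge. Both ends of the chain are carbon atoms, and these two ends take up the new bonds.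

What does the alkene `[CH2:3]=[C:9](C)SC` bring? Its double bond joins C9 and C3. C3 is a methylene end with two hydrogens. C9 bears no hydrogen: it carries a methyl group and a methylthio group, whose sulfur is attached directly to C9.

Which end of the ylide pairs with which end of the alkene? As the labels are drawn, C4 pairs with C9, the carbon that bears the two groups, and C8 pairs with C3, the methylene end.

What is new in the product `CS[C@@:9]1(C)[CH:4]=[N:6][CH2:8][CH2:3]1`? It has a five-membered ring of C9, C4, N6, C8 and C3. C9 now bears the methyl group, the methylthio group, C4 and C3. C4 keeps its hydrogen and is doubly bonded to N6, and the formal charges are gone.

In this class two molecules meet at the saddle point; level, geometries and harmonic frequencies: B3LYP-D3(BJ)/def2-SVP; ideal gases, 298.15 K, 1 atm each; barriers count from the separated molecules.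

Added here are the changes in zero-point energy and thermal enthalpy and the entropy term, which is minus the temperature times the change in entropy.

A correction of +12.9 kcal/mol leads from 5.3 kcal/mol in electronic energy to 18.2 kcal/mol in free energy.

The entropy term alone comes to +12.2 kcal/mol: at the saddle point two molecules move as one unit, and free motion has turned into vibration.

Four in five of 104 counted reactions of the class show a correction from +12.6 kcal/mol to +13.8 kcal/mol, median +13.2 kcal/mol; here it lies inside that range.

Adding 13.2 kcal/mol to the electronic barrier of each of these reactions gave the one in free energy to within 0.6 kcal/mol in at least four cases in five: the margin to keep.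

Here: 18.5 kcal/mol by the sum, 18.2 kcal/mol by the calculation: 0.3 kcal/mol apart, inside the margin.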